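`CC[C:4]#[N+:1][CH2-:5].C[C:2]1=[CH:8]C1`

Two bonds have to be made: C4-C8 forms and C5-C2 forms. No bond of either molecule is broken outright as drawn. The reaction, with labels on the atoms that take part, is `CC[C:4]#[N+:1][CH2-:5].C[C:2]1=[CH:8]C1>>CC[C:4]1=[N:1][CH2:5][C@@:2]2(C)C[C@@H:8]12`.

What do the structures show? In `CC[C:4]#[N+:1][CH2-:5]` the nitrogen N1 carries a formal positive charge and stands between C4, which bears the ethyl group, and the methylene carbon C5, which carries the formal negative charge. In `C[C:2]1=[CH:8]C1` the double bond lies inside a three-membered ring; C2 bears the methyl group and C8 a hydrogen. In the product `CC[C:4]1=[N:1][CH2:5][C@@:2]2(C)C[C@@H:8]12` a five-membered ring has closed and shares one edge with the three-membered ring. C8-C2 drops to a single bond, and C4-N1 drops from a triple to a double bond. Both formal charges are gone.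

Three questions are open. How high is the barrier? Where on the path does the transition state lie? And how do the two new bonds stand relative to each other when the top is reached?

Two conventions come in ahead of any number. In this text charges are IAO charges and bond orders are Wiberg bond orders in the IAO basis. As for energies, what follows is electronic energy at B3LYP-D3(BJ)/def2-SVP in the gas phase wherever nothing else is named, with each barrier counted from the complex of the two partners.

Where do the four carbon atoms stand at the reactant end of the path? There the thing to look at is the pair of distances between the ends of the three-atom chain and the ring's two doubly bonded carbons. The calculation finds that at 2% of the stretch of the path in which the bonds change the electronic energy at B3LYP-D3(BJ)/def2-SVP in the gas phase is 3.6 kcal/mol above the complex of the two partners, with C4-C8 at 2.74 Å (bond order 0.06), C5-C2 at 2.94 Å (0.05).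

How high is the top of the profile? The computed path passes over a 5.7 kcal/mol barrier in electronic energy above the complex of the two partners at B3LYP-D3(BJ)/def2-SVP in the gas phase. On the same geometries, a second functional gives a 7.4 kcal/mol barrier in electronic energy above the complex of the two partners at ωB97M-V/def2-TZVP//B3LYP-D3(BJ)/def2-SVP in the gas phase.

Where does that top lie? Along the reaction coordinate, the transition state lies at 27% of the stretch of the path in which the bonds change. Judged by how far the bond changes have come, the transition state is early.

What of the two new bonds at that place? In the optimised saddle point, at the transition state, C4-C8 and C5-C2 are about equally far along. Their midpoints can be given as well: C4-C8 reaches half of its change at 52% of the stretch of the path in which the bonds change, and C5-C2 reaches half of its change at 50% of that stretch. As for the shape of the whole change, along the path the bonds change in one stage.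

What remains is the product end. The things to look at there are again the two distances, now inside the closed five-membered ring, and the energy relative to the starting complex. In the calculation, at 99% of the stretch of the path in which the bonds change the electronic energy at B3LYP-D3(BJ)/def2-SVP in the gas phase is 68.0 kcal/mol below the complex of the two partners, with C4-C8 at 1.76 Å (bond order 0.92), C5-C2 at 1.57 Å (0.96).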